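`[NH:7]=[CH2:9].C[C:1](=O)[OH:8]`

The acid carbon C1 carries a methyl group, a carbonyl oxygen and the hydroxyl oxygen O8, while the imine has one hydrogen on N7 and two hydrogens on C9: `[NH:7]=[CH2:9].C[C:1](=O)[OH:8]>>C[C:1](=O)[NH:7][CH2:9][OH:8]`. In this step, as in every member of its class, a carbon-nitrogen bond forms, a carbon-oxygen bond forms, a carbon-oxygen bond breaks and a carbon-nitrogen double bond becomes a single bond; the members are steps that start from two molecules, all from a public data set and recomputed here. The class takes in which changing bonds share an atom and leaves out all else in a structure; in size the members go up to 10 non-hydrogen atoms. Methanimine, `[CH2:9]=[NH:7]`, has two non-hydrogen atoms, N7 and C9, joined by a double bond. Acetic acid, `C[C:1](=O)[OH:8]`, has four: the methyl carbon, C1, the carbonyl oxygen and O8. The nitrogen of the imine becomes bound to the acid carbon: N7-C1 forms. C1-O8 breaks, which parts the hydroxyl oxygen from that carbon, and the same oxygen gains a bond to the methylene end of the imine: C9-O8 forms. C9-N7 drops to a single bond. Each of the four changing bonds joins two of the atoms N7, C1, O8 and C9, and at the saddle point these reacting atoms form a ring of four atoms. The two starting molecules end as one product, `C[C:1](=O)[NH:7][CH2:9][OH:8]`, which holds all six of their non-hydrogen atoms. New in it are an amide, with C1 bearing the methyl group, the carbonyl oxygen and N7, and a hydroxymethyl group on N7, with C9 bearing O8 and two hydrogens. N7 now bears C1, C9 and its hydrogen, and O8 bears C9 and its hydrogen. The two barriers are taken from the separated molecules; one level serves throughout, B3LYP-D3(BJ)/def2-SVP, for geometries and harmonic frequencies too; free energies are for ideal gases at 1 atm each, 298.15 K; in this class two molecules meet at the saddle point. The Gibbs free energy of activation is the electronic barrier plus the changes in zero-point energy and thermal enthalpy, plus the entropy term, which is minus the temperature times the change in entropy. In electronic energy the barrier is 45.9 kcal/mol, in free energy 58.8 kcal/mol: this step's correction comes to +12.9 kcal/mol. The entropy term alone comes to +12.9 kcal/mol: at the saddle point two molecules move as one unit, and free motion has turned into vibration. 65 of this class's steps give a median correction of +12.3 kcal/mol; their middle four fifths span +10.7 kcal/mol to +14.0 kcal/mol; the step told here lies inside that range. For a further step of the class: its electronic barrier plus 12.3 kcal/mol, margin 1.7 kcal/mol: enough in at least four of five counted steps. On this step the rule predicts 58.2 kcal/mol, the calculation finds 58.8 kcal/mol, 0.6 kcal/mol away, inside the margin.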